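Which bonds change in the step `CC[S@@:2](=O)[O:9][CH2:8][C:1]#[C:4]c1cccc(C(F)(F)F)c1>>CC[S:2](=O)(=[O:9])[C:4](c1cccc(C(F)(F)F)c1)=[C:1]=[CH2:8]`, and what can be said of its barrier?

In the reactant, the sulfur S2 carries an ethyl group, a doubly bonded oxygen without a label, and the singly bonded oxygen O9. O9 is bonded to the methylene carbon C8, C8 is joined to the alkyne carbon C1, and C1 is triply bonded to C4. C4 carries a phenyl ring with a trifluoromethyl group in the meta position. S2 is a stereocentre as drawn, with its configuration specified. The step drawn here, read from left to right, is a [2,3] rearrangement of a propargyl sulfinate to an allenyl sulfone.

The product is an allene with C1 as its central carbon: C8 is a methylene end, and C4 at the other end holds both the aryl ring and the sulfonyl sulfur. The new bond C4-S2 forms, and C8-O9 breaks. The bond O9-S2 is single on the left and double on the right, and C1-C8 is drawn the same way. C4-C1 is triple on the left and double on the right. Sulfur is attached to the three-carbon chain of C8, C1 and C4 through O9 at the C8 end on the left, and directly at the C4 end on the right. In the product S2 carries two doubly bonded oxygens, the ethyl group and C4, and it is no stereocentre. At the saddle point the reacting atoms form a ring of five atoms.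

All barriers rest on electronic energies from B3LYP-D3(BJ)/def2-SVP; barriers are heights above the reactant at its lowest located minimum; a solvent model enters by single points alone, on the geometries optimised in the gas phase. This step's barrier is 32.9 kcal/mol in the gas phase and 31.9 kcal/mol in a conductor-like polarizable continuum model of toluene; that makes a shift of -1.0 kcal/mol. With 85 steps of this class counted, the shift of the barrier has -1.0 kcal/mol as its median and -1.6 kcal/mol to -0.7 kcal/mol as the span of eight in ten; this step, itself not counted, lies within that span. Turning to a further step of this class, its barrier in the gas phase less 1.0 kcal/mol stands for the one in the conductor-like model of toluene, in most cases within 0.6 kcal/mol, the span's greatest distance from the median; what the margin covers is the shift's spread among the counted steps, not a model's error; the margin of this class is larger than half of its median shift (0.6 kcal/mol against 1.0 kcal/mol): in eight of ten counted steps the barrier shifts the same way, by -1.6 kcal/mol at one end and -0.7 kcal/mol at the other, so the class gives the direction and not the size. Put to this step, the rule gives 32.9 kcal/mol less 1.0 kcal/mol, or 31.9 kcal/mol: to the tenth the barrier computed in the conductor-like model of toluene; had nothing been taken off, 1.0 kcal/mol would lie between the two.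

How often such an estimate holds was counted on some computed cases of the class; for further cases it may hold less often.

Oxidised sulfur needs a larger basis than def2-SVP. This step's gas-phase barrier is better taken from ωB97M-V/def2-TZVP, which on the same geometries gives 27.0 kcal/mol.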